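Which groups sit on or next to the reacting atoms in `CC(=O)[N-:8][N+:4](C)=[CH2:3].C[Se][CH:1]=[CH2:5]>>C[Se][C@H:1]1[CH2:3][N:4](C)[N:8](C(C)=O)[CH2:5]1`?

As drawn, from left to right, this step is a 1,3-dipolar cycloaddition of an azomethine imine to an alkene.

In `CC(=O)[N-:8][N+:4](C)=[CH2:3]` the chain of reacting atoms runs C3, N4, N8. C3 is a methylene end, joined by a double bond to N4. N4 bears a methyl group and the formal positive charge. N8 is bonded to N4 by a single bond, and it bears the formal negative charge and an acetyl group, whose carbonyl carbon is its direct neighbour.

What stands on the alkene? In `C[Se][CH:1]=[CH2:5]` the double bond joins C1 and C5. C1 carries one hydrogen and a selenium atom, and that selenium atom carries a methyl group. C5 is a methylene end with no substituent.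

Which bonds change? Two bonds form, and each joins an end of the three-atom chain to an end of the alkene. C3-C1 is a new bond between the methylene end of the chain and the carbon bearing selenium. N8-C5 is a new bond between the nitrogen bearing the acetyl group and the methylene end of the alkene. C3-N4 drops to a single bond, and C1-C5 drops to a single bond.

What is new in the product? `C[Se][C@H:1]1[CH2:3][N:4](C)[N:8](C(C)=O)[CH2:5]1` has a five-membered ring of three carbons and two adjacent nitrogens, and both formal charges are gone. C1 bears the selenium group and is now a stereocentre, drawn with one configuration. The two ring nitrogens bear the methyl and acetyl groups.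

Which transition state belongs to this step? Its saddle point has the endo shape.

Electronic energies in the gas phase, barriers from the separated molecules; both levels on geometries from B3LYP-D3(BJ)/def2-SVP. This step's barrier reads 11.9 kcal/mol at M06-2X/def2-TZVP and 11.3 kcal/mol at ωB97M-V/def2-TZVP, a move by -0.6 kcal/mol. That move has a median of -0.2 kcal/mol in its class (95 steps computed alike) and runs from -0.7 kcal/mol to +0.1 kcal/mol in eight of ten: this step lies inside that span. A small median move, -0.2 kcal/mol: what counts on a next step of this class computed alike is the allowance, 0.5 kcal/mol around the barrier at M06-2X/def2-TZVP with the median added: it held in eight of ten or more of these steps. For this step too the sum came within the allowance: 11.7 kcal/mol, 0.4 kcal/mol from its barrier at ωB97M-V/def2-TZVP; with nothing added the two barriers lie 0.6 kcal/mol apart; this step is itself among the 95 steps counted.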